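The drawing of the step places a carbonyl carbon, an oxygen and a boron side by side: `C[Si](C)(C)CC[CH:9]=[O+:1][BH3-:8]>>C[Si](C)(C)CC[CH2:9][O:1][BH2:8]`. The step drawn here, read from left to right, is a hydride shift from boron to carbon in the Lewis adduct of a borane and a carbonyl compound. The reactant is the adduct of borane with an aldehyde whose chain ends in a trimethylsilyl group. C9 carries one hydrogen and a chain of two methylene groups leading to the silicon, and it is double-bonded to O1, which bears a formal positive charge. O1 is bonded to B8, which bears three hydrogens, H8 among them, and a formal negative charge. The H8-C9 bond forms and the B8-H8 bond breaks, and C9-O1 drops to a single bond. C9 in the product bears two hydrogens and the chain. The product is an alkoxyborane: neutral O1 links C9 to neutral B8, which bears two hydrogens. Nothing was optimised in a solvent model: the gas-phase geometries are kept, and the energy in such a model is computed on them as they are; the level is B3LYP-D3(BJ)/def2-SVP throughout, and the kind of energy is electronic; each barrier stands above the reactant at its lowest located minimum. In the gas phase this step's barrier is 15.4 kcal/mol; in a conductor-like polarizable continuum model of toluene it is 17.1 kcal/mol, a shift of +1.7 kcal/mol with the change of medium. With 257 steps of this class counted, the shift of the barrier has +1.5 kcal/mol as its median and +1.1 kcal/mol to +1.9 kcal/mol as the span of eight in ten; this step is one of the counted; it lies within that span. When a further step of the class is taken up, the barrier in the gas phase plus 1.5 kcal/mol serves as the estimate of the one in the conductor-like model of toluene; the margin that goes with the estimate is 0.4 kcal/mol (so far does the span reach from its median); the margin is on the shift alone, not on how true the continuum model is. For the step at hand, 15.4 kcal/mol plus 1.5 kcal/mol gives 16.9 kcal/mol; in the conductor-like model of toluene the calculation finds 17.1 kcal/mol, so that 0.2 kcal/mol lies between the two, inside the margin; had nothing been added, 1.7 kcal/mol would lie between the two.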